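`C[S@:4]([CH2:1][C:5](C(F)(F)F)=[CH2:9])=[O:8]`

The reacting atoms of this case form a ring of five at the transition state: S4, O8, C9, C5 and C1. The discussion concerns this one molecule and this one path. The step as drawn is `C[S@:4]([CH2:1][C:5](C(F)(F)F)=[CH2:9])=[O:8]>>C[S:4][O:8][CH2:9][C:5](C(F)(F)F)=[CH2:1]`.

The step drawn here, read from left to right, is a [2,3]-sigmatropic rearrangement of an allylic sulfoxide or selenoxide (the Mislow-Evans type).

In the reactant, C1 is a methylene carbon joined to S4 and to C5. C5 bears the trifluoromethyl group and is doubly bonded to the terminal methylene carbon C9. S4 carries a methyl group and is doubly bonded to O8, and the drawing fixes its configuration. Counting around the ring from sulfur, S4 is bonded to O8 and to C1, C1 to C5, and C5 to C9; the one link missing in the reactant is the link between C9 and O8.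

Read across the arrow, C9-O8 forms and C1-S4 breaks. The double bond of the carbon chain changes place as well: C5-C1 rises to a double bond, and C9-C5 drops to a single bond. S4-O8 drops to a single bond. In the product, O8 stands between S4 and C9, sulfur keeps its methyl group, and the trifluoromethyl group remains on C5. The ring is open at a new place: the link between C1 and S4 is gone, and the link between C9 and O8 is present.

Two conventions apply to the path discussed next. The level is B3LYP-D3(BJ)/def2-SVP in the gas phase and the energies are given in electronic energy, unless something else is named; a barrier is counted from the minimum at the reactant end of the path. Charges are IAO charges and bond orders are Wiberg bond orders in the IAO basis. The path runs in one stage.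

C9 and O8 are unbonded in the reactant as drawn, and C1 and S4 are bonded there. These four atoms are the ones to read along the path. At 1% of the stretch of the path in which the bonds change the electronic energy at B3LYP-D3(BJ)/def2-SVP in the gas phase is 3.8 kcal/mol above the minimum at the reactant end of the path, with C9-O8 at 2.64 Å (bond order 0.07), C1-S4 at 1.94 Å (0.75).

Where does the transition state lie? The transition state lies at 48% of the stretch of the path in which the bonds change.

How high does it stand? The climb comes out as a 13.3 kcal/mol barrier in electronic energy above the minimum at the reactant end of the path at B3LYP-D3(BJ)/def2-SVP in the gas phase. Beside it stands a 25.1 kcal/mol barrier in electronic energy above the minimum at the reactant end of the path at ωB97M-V/def2-TZVP//B3LYP-D3(BJ)/def2-SVP in the gas phase.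

How far has the bonding changed at the transition state? The two forming and breaking bonds have made 45% of their change in bond order at the transition state, on average: by that measure (under 40% early, over 60% late) it is central; where it lies on the way, in per cent of the stretch, is another measure.

The same four atoms, C9, O8, C1 and S4, are the ones to read once more. At 76% of the stretch of the path in which the bonds change the electronic energy at B3LYP-D3(BJ)/def2-SVP in the gas phase is 4.4 kcal/mol above the minimum at the reactant end of the path, with C9-O8 at 1.55 Å (bond order 0.83), C1-S4 at 2.64 Å (0.14). The point at 76% of that stretch is not the path's end: its energy stands 12.6 kcal/mol above the minimum at the product end of the path. The calculation gives a reaction energy of -8.2 kcal/mol in electronic energy between the minima at the two ends of the path at B3LYP-D3(BJ)/def2-SVP in the gas phase. A basis as small as def2-SVP describes oxidised sulfur poorly. With the geometries unchanged, a better level, ωB97M-V/def2-TZVP, gives this step a reaction energy of +2.4 kcal/mol. In electronic energy the step is therefore uphill, not downhill. By experiment, the equilibrium between an allylic sulfoxide and its sulfenate usually lies on the side of the sulfoxide.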